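The question is which bonds change in the step `C[C:7](CC1OCCO1)=[O+:1][BH3-:3]>>C[C@@H:7](CC1OCCO1)[O:1][BH2:3]`, and which molecule stands on each side of it.

The bond H3-C7 has to be made and the bond B3-H3 has to be broken. The step drawn here, read from left to right, is a hydride shift from boron to carbon in the Lewis adduct of a borane and a carbonyl compound.

The reactant is `[BH3-:3][O+:1]=[C:7](C)CC1OCCO1`. Its O1 carries a formal positive charge, is joined to C7 by a double bond and is bonded to B3. B3 carries a formal negative charge and holds three hydrogens, of which H3 is one. C7 bears a methyl group and a methylene group. That methylene group leads to a five-membered ring of three carbons and two oxygens, and it is attached to the ring carbon that stands between the two ring oxygens.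

The product is `[BH2:3][O:1][C@@H:7](C)CC1OCCO1`. H3-C7 is the new bond on this side, and B3-H3 is gone, which leaves B3 with two hydrogens and no formal charge. C7-O1 drops to a single bond, and O1 has no formal charge either. C7 now bears four different groups: the former H3, O1, the methyl group and the methylene group. It is a stereocentre, drawn as one configuration.

Electronic energies in the gas phase are used throughout; both levels are run on one set of geometries, from B3LYP-D3(BJ)/def2-SVP; reaction energies are differences between the reactant and the product, each at its lowest located minimum.

From B3LYP-D3(BJ)/def2-SVP to B3LYP-D3(BJ)/def2-TZVP this step's reaction energy goes from -32.8 kcal/mol to -32.1 kcal/mol: the reaction energy shifts by +0.7 kcal/mol.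

Over 253 counted steps of this class, the shift has its median at +1.1 kcal/mol; +0.3 kcal/mol to +1.5 kcal/mol holds eight of ten; among those counted, this step lies inside that span.

For a further step of this class, the estimate of the reaction energy at B3LYP-D3(BJ)/def2-TZVP is the value at B3LYP-D3(BJ)/def2-SVP plus 1.1 kcal/mol, with a margin of 0.8 kcal/mol (how far the span above reaches from its median); such a margin covers the move from one level to the other and says nothing of the error left at the second.

On this step: -32.8 kcal/mol plus 1.1 kcal/mol gives -31.7 kcal/mol, where B3LYP-D3(BJ)/def2-TZVP gives -32.1 kcal/mol; the difference, 0.4 kcal/mol, is inside the margin.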